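Which bonds have to be made and broken in `CC(C)(C)[C@@H:5]([CH:4]=[CH2:3])[O:8][C:1]#[N:7]>>CC(C)(C)/[CH:5]=[CH:4]\[CH2:3][N:7]=[C:1]=[O:8]`? N7-C3 forms and O8-C5 breaks. These are the two connections that differ between the drawn structures; every other atom keeps its neighbours.

Where do these two bonds lie? O8 is attached to C5, the carbon that also carries the tert-butyl group and one hydrogen. O8 also holds C1, and C1 is triply bonded to N7, so a cyano group hangs from the oxygen. C5 is joined to C4, and C4 is doubly bonded to C3, the methylene end of the vinyl group. N7 and C3 are therefore the two ends of a chain of six atoms: N7, C1, O8, C5, C4, C3.

What happens to the remaining bonds of that chain? C5-C4 rises to a double bond and C4-C3 drops to a single bond, so the alkene has moved along the chain. C1-O8 rises to a double bond and N7-C1 drops to a double bond, so the three atoms of the cyano end become an isocyanate group, now linked through nitrogen.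

What shape does the step pass through? At the transition state the reacting atoms form a ring of six atoms: N7, C1, O8, C5, C4 and C3.

What becomes of the carbon skeleton? The tert-butyl group stays on C5. C5 is a stereocentre in `[CH2:3]=[CH:4][C@@H:5]([O:8][C:1]#[N:7])C(C)(C)C`, and in `CC(C)(C)/[CH:5]=[CH:4]\[CH2:3][N:7]=[C:1]=[O:8]` it is an alkene carbon with one hydrogen, so that stereocentre is gone. C3 ends as a methylene group between C4 and N7. Nothing leaves and nothing is added: the two structures are isomers.

Each number in a solvent rests on single points at the gas-phase geometries, in electronic energy at B3LYP-D3(BJ)/def2-SVP, and is set against the gas phase; the barrier is counted from the minimum at the reactant end of the path; up to 0.5 kcal/mol counts as about the same. The calculation finds a barrier of 15.1 kcal/mol in the gas phase for this step.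

For acetonitrile, the conductor-like model lowers the barrier by 1.7 kcal/mol; SMD lowers it by 2.2 kcal/mol. For toluene, the conductor-like model lowers the barrier by 0.9 kcal/mol; SMD lowers it by 1.4 kcal/mol. Acetonitrile leaves the barrier 0.8 kcal/mol below where toluene leaves it, both in the conductor-like model.

By charge is meant the IAO charge. The labelled atoms are C5, which bears the tert-butyl group, its neighbour C4, the methylene carbon C3, and O8, C1 and N7 of the oxygen-bound cyano group; at them N7-C3 forms, O8-C5 breaks, C1-O8 rises to a double bond, C5-C4 rises to a double bond, N7-C1 drops to a double bond and C4-C3 drops to a single bond. Signs aside, the labelled atoms bear 0.12 e more charge at the transition state than at the reactant end of the path. Take 100 steps computed alike whose labelled atoms bear over 0.10 e more charge, signs aside, at the transition state: acetonitrile in the conductor-like model lowers the barrier in 64 of them, leaves it about the same in 20 and raises it in 16; this step is among the 64 with the lower barrier; in SMD acetonitrile lowers this step's barrier.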